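The question is how high the barrier of the step `COC/[CH:2]=[CH:5]/[CH:6]=[CH2:3].N#C[C:9](C#N)=[CH2:7]>>COC[C@H:2]1[CH:5]=[CH:6][CH2:3][C:9](C#N)(C#N)[CH2:7]1` stands and from where it is counted. C2 carries a methoxymethyl group and is double-bonded to C5, while C3 is a bare methylene end, double-bonded to C6. C9 carries two cyano groups and is double-bonded to C7, a methylene end. Two bonds form, C3-C9 and C2-C7, and a six-membered ring closes. C6-C5 rises to a double bond, while C3-C6, C5-C2 and C9-C7 each drop to a single bond.

The step drawn here, read from left to right, is a Diels-Alder reaction.

The forecaster reasoned that the two cyano groups on C9 would strongly lower the empty orbital of that partner. It reasoned that the methoxymethyl group would raise the filled orbital of the other partner only a little. The barrier should therefore lie below that of unactivated partners. The forecaster reasoned that turning two pi bonds into two sigma bonds would be strongly exothermic. It judged that the cyano groups on the newly saturated carbon would take little away from that.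

One convention comes before any energy: unless something else is named, an energy here is an electronic energy at ωB97M-V/def2-TZVP on geometries from B3LYP-D3(BJ)/def2-SVP in the gas phase and a barrier is counted from the separated molecules. The bare electronic energy of the saddle point gives a 12.8 kcal/mol barrier at ωB97M-V/def2-TZVP//B3LYP-D3(BJ)/def2-SVP in the gas phase, in electronic energy, above the separated molecules. The blind forecast of 13.0 kcal/mol for the barrier in electronic energy above the separated molecules at ωB97M-V/def2-TZVP//B3LYP-D3(BJ)/def2-SVP in the gas phase came out 0.2 kcal/mol too high, which counts as a hit.

The ladder of energies starts here. Its next rung is a 14.5 kcal/mol barrier at ωB97M-V/def2-TZVP//B3LYP-D3(BJ)/def2-SVP in the gas phase, in electronic energy with zero-point energy, above the separated molecules. Then comes a 13.8 kcal/mol barrier at ωB97M-V/def2-TZVP//B3LYP-D3(BJ)/def2-SVP in the gas phase, in enthalpy, above the separated molecules. The free energy of activation is the difference in Gibbs free energy between the saddle point and the starting point, the quantity that enters the rate constant. The free-energy rungs open with a 27.3 kcal/mol barrier at ωB97M-V/def2-TZVP//B3LYP-D3(BJ)/def2-SVP in the gas phase, in free energy (harmonic, 1 atm), above the separated molecules. The treatment of low modes brings a 28.0 kcal/mol barrier at ωB97M-V/def2-TZVP//B3LYP-D3(BJ)/def2-SVP in the gas phase, in free energy (low modes after Grimme, 1 atm), above the separated molecules. A change of standard state on the harmonic line brings a 25.4 kcal/mol barrier at ωB97M-V/def2-TZVP//B3LYP-D3(BJ)/def2-SVP in the gas phase, in free energy (harmonic, 1 M), above the separated molecules. The same change on the low-mode line brings a 26.2 kcal/mol barrier at ωB97M-V/def2-TZVP//B3LYP-D3(BJ)/def2-SVP in the gas phase, in free energy (low modes after Grimme, 1 M), above the separated molecules.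

All of these rungs start from the separated molecules. The other starting point is the complex that the two partners form. From there the calculation has a 17.2 kcal/mol barrier at ωB97M-V/def2-TZVP//B3LYP-D3(BJ)/def2-SVP in the gas phase, in electronic energy, above the complex of the two partners. The free-energy counterpart is a 19.9 kcal/mol barrier at ωB97M-V/def2-TZVP//B3LYP-D3(BJ)/def2-SVP in the gas phase, in free energy (low modes after Grimme, 1 M), above the complex of the two partners. Counted from the complex of the two partners the barrier in electronic energy at B3LYP-D3(BJ)/def2-SVP in the gas phase is 6.4 kcal/mol higher than counted from the separated molecules. One caution: in a basis of this size each partner borrows the other's basis functions once the two are close, which lowers the complex and the transition state by a few kcal/mol against the separated molecules (basis-set superposition).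

The path ends at a reaction energy of -42.9 kcal/mol at ωB97M-V/def2-TZVP//B3LYP-D3(BJ)/def2-SVP in the gas phase, in electronic energy, between the minima at the two ends of the path. A second figure is a reaction energy of -37.6 kcal/mol at B3LYP-D3(BJ)/def2-SVP in the gas phase, in electronic energy, between the minima at the two ends of the path. A third is a reaction energy of -48.1 kcal/mol at ωB97M-V/def2-TZVP//B3LYP-D3(BJ)/def2-SVP in the gas phase, in electronic energy, between the separate, relaxed molecules of the two sides. The blind forecast of -41.0 kcal/mol for the reaction energy in electronic energy between the separate, relaxed molecules of the two sides at ωB97M-V/def2-TZVP//B3LYP-D3(BJ)/def2-SVP in the gas phase came out 7.1 kcal/mol too high.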